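`C[C-:6]=[N+:8]=[C:5](O)[CH2:9][CH3:2]`

The question is which bonds change in this step and how high its barrier is. As drawn, C6 bears a methyl group and a formal negative charge, N8 bears a formal positive charge between its double bonds to C6 and C5, C5 bears a hydroxyl group and the methylene carbon C9, and C9 bears the methyl carbon C2: `C[C-:6]=[N+:8]=[C:5](O)[CH2:9][CH3:2]>>C[C:6](=[N:8][C:5](O)=[CH2:9])[CH3:2]`. The steps of one class all share one pattern of changing bonds between the same elements; in this step a carbon-carbon bond forms, a carbon-carbon bond breaks, a carbon-carbon single bond becomes a double bond and a carbon-nitrogen double bond becomes a single bond; the members are steps that start from one molecule, taken from a public data set and computed anew. Of a structure only the changing bonds, and which of them have an atom in common, decide on membership; 9 non-hydrogen atoms is the largest member's size. The reactant is an unbranched chain of six heavy atoms with the hydroxyl oxygen as its one branch, and it holds both formal charges within one neutral molecule. Three atoms, C9, C5 and N8, lie between C2 and C6. The answer for the bonds is that the methyl carbon C2 changes partner from C9 to C6: C2-C9 breaks and C2-C6 forms. C5-C9 rises to a double bond, and C5-N8 drops to a single bond. The four changing bonds hang on shared atoms: C2 is common to C2-C6 and C2-C9, C9 to C2-C9 and C5-C9, and C5 to C5-C9 and C5-N8. What is new in the product, `[CH2:9]=[C:5](O)[N:8]=[C:6](C)[CH3:2]`, is that C6 bears two methyl groups, C9 is a terminal methylene doubly bonded to C5, and no atom carries a formal charge. One level throughout, B3LYP-D3(BJ)/def2-SVP, gas phase, geometries and harmonic frequencies included; in this class one molecule passes through the saddle point; each barrier is taken from the minimum at the reactant end of the path. At absolute zero the vibrations still hold energy, the zero-point energy; its change up to the saddle point corrects the electronic barrier. With zero-point energy the barrier of this step reads 56.8 kcal/mol, in electronic energy 58.7 kcal/mol: they differ by the correction, -1.9 kcal/mol. Four in five of 35 counted steps of the class show a correction from -2.3 kcal/mol to -0.6 kcal/mol, median -2.0 kcal/mol; this step's correction lies inside that range. An estimate for a further step of the class: its electronic barrier with 2.0 kcal/mol taken off, give or take 1.4 kcal/mol; at least four counted steps in five bear that out. Here: 58.7 kcal/mol less 2.0 kcal/mol leaves 56.7 kcal/mol, against 56.8 kcal/mol computed: 0.1 kcal/mol apart, inside the margin.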